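Which bonds have to be made and broken in `N#Cc1cccc([C:7]2=[CH:11][CH2:10][CH:5]=[CH:9][CH2:1]2)c1>>N#Cc1cccc(-[c:7]2[cH:11][cH:10][cH:5][cH:9][cH:1]2)c1.[H][H]`, and between which atoms?

H10-H1 forms, while H10-C10 and C1-H1 break. As drawn, from left to right, this step is a loss of dihydrogen from a cyclohexa-1,4-diene to an arene.

Start with the reactant. Its six-membered ring runs C7, C11, C10, C5, C9, C1 and back to C7, and C11-C7 and C9-C5 are drawn as its two double bonds. C1 and C10 are the two methylene carbons of the ring, and they stand opposite each other across it. C1 is bonded to C7 and C9, and C10 to C11 and C5. Each of these two carbons carries two hydrogens: H1 is one of the pair on C1, and H10 is one of the pair on C10. C7 bears the ring's one substituent, a phenyl ring with a cyano group meta to the link.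

The product side holds two molecules. One is dihydrogen, made of H10 and H1, two atoms that start on separate carbons. The other is a biaryl, in which the six carbons of the former diene ring make up an arene ring, joined through C7 to the phenyl ring with the cyano group. C10-C11, C10-C5, C7-C1 and C1-C9, drawn single in the reactant, are arene ring bonds here, as are C11-C7 and C9-C5.

The geometries come from B3LYP-D3(BJ)/def2-SVP and stay the same at both levels; a reaction energy is the difference between the separate, relaxed molecules of the two sides; electronic energies in the gas phase are used throughout. This step's reaction energy reads -1.5 kcal/mol at B3LYP-D3(BJ)/def2-SVP and -3.6 kcal/mol at B3LYP-D3(BJ)/def2-TZVP: the reaction energy shifts by -2.1 kcal/mol. Among the 117 steps counted for this class, the shift has a median of -1.9 kcal/mol, eight of ten from -2.1 kcal/mol to -1.6 kcal/mol; this step is among those counted and lies at the lower end of that span. With a further step of this class in hand, its reaction energy at B3LYP-D3(BJ)/def2-SVP less 1.9 kcal/mol stands for the one at B3LYP-D3(BJ)/def2-TZVP, with a margin of 0.3 kcal/mol, that span's farthest reach from its median; the margin is on the shift between the two levels alone, not on how accurate either level is. Worked on this step, -1.5 kcal/mol less 1.9 kcal/mol makes -3.4 kcal/mol, where B3LYP-D3(BJ)/def2-TZVP gives -3.6 kcal/mol; 0.2 kcal/mol apart, inside the margin.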